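`CO[C@@]1(C)C[C@@H:4]2[CH:6]=[N:1][C@@:2]1(C)[N:5]=[N:7]2>>CO[C@@]1(C)C[CH:4]=[CH:6][N:1]=[C:2]1C.[N:7]#[N:5]`

`CC1(C)C[C@H:4]2[CH:6]=[N:1][C@:2]1(C)[N:5]=[N:7]2>>CC1(C)C[CH:4]=[CH:6][N:1]=[C:2]1C.[N:7]#[N:5]`

Taken from left to right as drawn, each of the two reactions is a retro-Diels-Alder loss of dinitrogen from the bridged adduct of an azine and an alkene or allene.

One group is changed: the methoxy member carries a methoxy group on a ring carbon where the methyl member carries a methyl group, and that carbon also bears an unchanged methyl group in both. On the left-hand side of each reaction stands one bridged bicyclic molecule, with C2 and C4 as its bridgeheads. Three bridges of two atoms each link them: N5 and N7, N1 and C6, and a pair made of the carbon with the changed group and a methylene carbon. On the right-hand side stand two molecules: dinitrogen, made of N5 and N7, and a six-membered ring holding C2, N1, C6 and C4. In both reactions C2-N5 and N7-C4 break. N5-N7 rises to a triple bond, C2-N1 rises to a double bond and C4-C6 rises to a double bond, while C6-N1 drops to a single bond. The changed group stands on no atom whose bonds change. Its carbon is bonded directly to C2 on both sides, and the methylene carbon lies between that carbon and C4.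

The four reaction energies are computed at B3LYP-D3(BJ)/def2-SVP for the gas phase; right-hand side less left-hand side, taken between the separate, relaxed molecules of the two sides: that is either member's reaction energy; neither kind of energy has structures of its own: structures and harmonic frequencies are those of B3LYP-D3(BJ)/def2-SVP; a difference of 1.0 kcal/mol or less is too close to call; above that, the lower reaction energy is the more negative or less positive one; free energy is meant at 298.15 K, with each molecule as an ideal gas at 1 atm; one molecule ends as two in both reactions: translation and rotation are gained at the cost of vibration, a gain of entropy that the free energy counts and the electronic energy does not. The methoxy member has a reaction energy of -32.8 kcal/mol in electronic energy, the methyl member one of -31.9 kcal/mol; neither is named as the lower, since 0.9 kcal/mol is too close to call. The reaction energies in free energy are -48.4 kcal/mol (the methoxy member) and -47.1 kcal/mol (the methyl member): a difference of 1.3 kcal/mol, and the methoxy member lies lower. Subtracting the methoxy member's reaction energy from the methyl member's gives the energy of a formal exchange: the methyl member's reaction forwards, the methoxy member's backwards. From electronic energy to free energy, -15.6 kcal/mol is the shift of the methoxy member's reaction energy and -15.2 kcal/mol that of the methyl member's; the difference between the two changes by 0.4 kcal/mol, from +0.9 kcal/mol to +1.3 kcal/mol. For this class the count runs over 416 pairs, which draw on 385 reactions: the median shift of a reaction energy is 15.3 kcal/mol in size, the median change of a difference 0.2 kcal/mol; eight in ten differences change by 0.4 kcal/mol or less; ranking is possible in electronic energy for 191 pairs: in free energy the ranking comes out the same in 174, opposite in none, too close to call in 17; this pair is one of the pairs counted for the class. If a pair is a new one of this class, the difference in free energy can be put equal to the one in electronic energy, a rule that is off by 0.4 kcal/mol or less eight times out of ten; of the 191 ranked pairs the ranking survives in 174; a difference changes by 0.2 kcal/mol in the median, a reaction energy on its own shifts by 15.3 kcal/mol: at least twice as much; agreement between the two settings is counted; the accuracy of the harmonic treatment is a separate matter. This pair: a change of 0.4 kcal/mol in the difference, within the 0.4 kcal/mol that covers eight pairs in ten; and a ranking is possible in free energy (the methoxy member lower) but not in electronic energy.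

How often such an estimate holds was counted on some computed cases of the class; for further cases it may hold less often.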